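`CC(=O)[C:7]#[N+:9][O-:4].c1csc([C:8]#[CH:6])c1`

Which bonds have to be made and broken between C7, C6, O4 and C8? Read them off the reaction as drawn: `CC(=O)[C:7]#[N+:9][O-:4].c1csc([C:8]#[CH:6])c1>>CC(=O)[c:7]1[n:9][o:4][c:8](-c2cccs2)[cH:6]1`. As drawn, from left to right, this step is a 1,3-dipolar cycloaddition of a nitrile oxide to an alkyne.

On the left you have two molecules. One is the nitrile oxide `CC(=O)[C:7]#[N+:9][O-:4]`: C7 is triple-bonded to N9, N9 carries the positive charge, and O4, bonded to N9, carries the negative one. The other is the alkyne `[CH:6]#[C:8]c1cccs1`, with a triple bond between C8 and C6. What sits on the reacting atoms? C7 bears an acetyl group; C8 bears a thiophene ring, joined through the ring carbon next to sulfur; C6 bears a hydrogen. On the right stands one molecule, the isoxazole `CC(=O)[c:7]1[cH:6][c:8](-c2cccs2)[o:4][n:9]1`. Which bonds are new? C7-C6 forms and O4-C8 forms, and these close a ring of five atoms: C7, N9, O4, C8, C6. And which are gone? You see no pair of atoms come apart, but the triple bonds between C7 and N9 and between C6 and C8 are gone, and each pair stays bonded inside the ring. The formal charges on N9 and O4 are gone as well.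

All energies are electronic energies in the gas phase; one set of geometries, optimised at B3LYP-D3(BJ)/def2-SVP, serves both levels; each reaction energy is taken between the separate, relaxed molecules of the two sides. For this step the calculation gives a reaction energy of -85.0 kcal/mol at B3LYP-D3(BJ)/def2-SVP and of -89.1 kcal/mol at ωB97M-V/def2-TZVP: the reaction energy shifts by -4.1 kcal/mol. Among the 231 steps counted for this class, the median shift is -3.5 kcal/mol and eight of ten fall between -4.5 kcal/mol and -2.6 kcal/mol; this step, one of those counted, lies inside that span. As to a further step of the class, the class's rule gives that step's reaction energy at ωB97M-V/def2-TZVP as the one at B3LYP-D3(BJ)/def2-SVP less 3.5 kcal/mol, give or take 1.0 kcal/mol, as far as that span reaches from the median; what the margin covers is the shift's spread among the counted steps, not the error of either level. On this step: -85.0 kcal/mol less 3.5 kcal/mol gives -88.5 kcal/mol, against -89.1 kcal/mol at ωB97M-V/def2-TZVP; the two values lie 0.6 kcal/mol apart, inside the margin.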